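`CC(C)[C@@:5]1(C)[C:9](C)=[CH:6][C:4]1=O`

Notes on a cyclobutenone ring opening, starting from what is drawn. C4 is the ketone carbon, with its oxygen outside the ring. One ring neighbour of C4 is C5, a quaternary carbon that carries a methyl group and an isopropyl group. The other ring neighbour of C4 is C6, which carries one hydrogen. C9 stands between C5 and C6 in the ring, carries a methyl group and is double-bonded to C6. The reaction as drawn is `CC(C)[C@@:5]1(C)[C:9](C)=[CH:6][C:4]1=O>>CC(C)/[C:5](C)=[C:9](/C)[CH:6]=[C:4]=O`.

The left side is a four-membered ring with one ketone group and one carbon-carbon double bond. The right side has no ring, so one ring bond must break. Going through the connections atom by atom, that bond is C4-C5, between the ketone carbon and the quaternary carbon. What remains is an open chain that runs from C5 through C9 and C6 to C4 and ends at the oxygen. C4-C6 rises to a double bond, which leaves C4 with two double bonds, one to oxygen and one to C6, and that is the ketene end of the product. C9-C5 rises to a double bond, and C5 keeps its methyl and isopropyl groups. C6-C9 drops to a single bond. One molecule goes in, one comes out, and every atom stays in place on the same skeleton: one bond breaks, no bond forms, and three bonds change order. The product is a vinylketene.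

How high is the saddle point for this opening?

Energies are electronic, at B3LYP-D3(BJ)/def2-SVP; the barrier is counted from the minimum at the reactant end of the path; each number in a solvent rests on single points at the gas-phase geometries and is set against the gas phase; 0.5 kcal/mol or less counts as about the same. For this ring opening the calculation gives a barrier of 29.3 kcal/mol in the gas phase. In the conductor-like model acetonitrile raises the barrier by 1.7 kcal/mol and toluene raises it by 0.9 kcal/mol. In SMD acetonitrile raises the barrier by 1.8 kcal/mol and toluene raises it by 1.0 kcal/mol. Which of the two continuum models is used, the conductor-like one or SMD, moves the barrier by no more than 0.5 kcal/mol for either solvent. The charges are IAO charges. The labelled atoms are C4, C5, C6 and C9, the ketone carbon and the three other ring carbons as drawn, and at them C4-C5 breaks, C4-C6 and C9-C5 rise to double bonds, and C6-C9 drops to a single bond. At the transition state the labelled atoms bear 0.14 e more charge, signs aside, than at the reactant end of the path. Take 100 steps computed alike whose labelled atoms bear over 0.10 e more charge, signs aside, at the transition state: acetonitrile in the conductor-like model lowers the barrier in 64 of them, leaves it about the same in 20 and raises it in 16; this step is among the 16 with the higher barrier; in SMD acetonitrile raises this step's barrier.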